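The two partners can be read straight from the drawing. In the nitrile oxide `C=C[C:6]#[N+:1][O-:4]`, C6 bears a vinyl group and is bonded to N1, which carries O4; as drawn, N1 has a positive and O4 a negative formal charge. In `[CH2:5]=[C:8](Br)C(=O)OC` the double bond joins two unlike carbons: C8 carries a bromine atom and an ester group, and C5 is a bare methylene end.

Two ways of joining these partners exist, and each closes a five-membered ring from C6, N1, O4, C5 and C8. On the substituted carbon at carbon path, `C=C[C:6]#[N+:1][O-:4].COC(=O)[C:8](Br)=[CH2:5]>>C=C[C:6]1=[N:1][O:4][CH2:5][C@:8]1(Br)C(=O)OC`, C6-C8 forms and O4-C5 forms. On the substituted carbon at oxygen path, `C=C[C:6]#[N+:1][O-:4].COC(=O)[C:8](Br)=[CH2:5]>>C=C[C:6]1=[N:1][O:4][C@:8](Br)(C(=O)OC)[CH2:5]1`, the pairing is crossed: C6-C5 forms and O4-C8 forms. In both, C6-N1 drops to a double bond and the bond between C5 and C8 drops to a single bond. Either way C8 keeps its bromine and its ester group and becomes a ring atom. Its new ring neighbour is C6 on the substituted carbon at carbon path and O4 on the substituted carbon at oxygen path.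

The forecaster reasoned that forming C6-C8 would push C6 with its vinyl group onto a carbon already bearing bromine and the ester. It reasoned that the small oxygen would go there more readily and that C6 would attack the open methylene C5. The forecaster thought that bonding C6 to C5 would leave partial radical or anionic character on C8. That character should be stabilised by the ester and the bromine, and on the bare methylene C5 it would find no such help. The forecaster expected that the substituted carbon at oxygen path would have the lower barrier. It guessed a figure for the gap between the two barriers.

Unless something else is named, an energy here is an electronic energy at ωB97M-V/def2-TZVP on geometries from B3LYP-D3(BJ)/def2-SVP in the gas phase, and a barrier is counted from the separated molecules. The blind forecast that the substituted carbon at oxygen path would have the lower barrier holds: the barrier in electronic energy above the separated molecules at ωB97M-V/def2-TZVP//B3LYP-D3(BJ)/def2-SVP in the gas phase on the substituted carbon at oxygen path, 10.4 kcal/mol, is lower than that on the substituted carbon at carbon path, 12.3 kcal/mol. On the size of the margin, the blind forecast of 3.5 kcal/mol for the gap by which the substituted carbon at oxygen path would lie below the other, both barriers taken in electronic energy above the separated molecules at ωB97M-V/def2-TZVP//B3LYP-D3(BJ)/def2-SVP in the gas phase, came out 1.6 kcal/mol too large, which counts as a hit. In the calculation, the barrier in electronic energy above the separated molecules at ωB97M-V/def2-TZVP//B3LYP-D3(BJ)/def2-SVP in the gas phase of the substituted carbon at oxygen path lies 1.9 kcal/mol below that of the substituted carbon at carbon path. The substituted carbon at oxygen path is favoured over the substituted carbon at carbon path, of the paths computed.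

At the transition state of either path the reacting atoms form a ring of five atoms, and in both the ester carbonyl group is s-cis to the reacting C5-C8 double bond. By bond order is meant the Wiberg bond order in the IAO basis, by charge the IAO charge, at B3LYP-D3(BJ)/def2-SVP. How far have the two forming bonds come? The mean share of their change in bond order that the two forming bonds have made at the transition state of the substituted carbon at carbon path, 30%, is larger than that at the transition state of the substituted carbon at oxygen path, 24%, and the transition state is early in both paths. Which of the two has moved on further on each path? O4-C5 and C6-C8 are about equally far along at the transition state of the substituted carbon at carbon path, and at the transition state of the substituted carbon at oxygen path, C6-C5 is further along than O4-C8. As for the balance between the two forming bonds, the synchronicity at the transition state of the substituted carbon at oxygen path, 0.64, is smaller than that at the transition state of the substituted carbon at carbon path, 0.92. The charges on the reacting atoms of the nitrile oxide come next: the charge on C6 at the transition state of the substituted carbon at oxygen path, 0.04 e, is more negative than that at the transition state of the substituted carbon at carbon path, 0.07 e, while the charge on O4 at the transition state of the substituted carbon at carbon path, -0.28 e, and that at the transition state of the substituted carbon at oxygen path, -0.29 e, are about the same.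

The two product rings can be set side by side as well: the reaction energy in electronic energy between the separate, relaxed molecules of the two sides at ωB97M-V/def2-TZVP//B3LYP-D3(BJ)/def2-SVP in the gas phase on the substituted carbon at carbon path, -46.7 kcal/mol, is higher than that on the substituted carbon at oxygen path, -51.4 kcal/mol. Finally, the level used for the geometries gives its own pair of barriers: the barrier in electronic energy above the separated molecules at B3LYP-D3(BJ)/def2-SVP in the gas phase on the substituted carbon at carbon path, 7.8 kcal/mol, is higher than that on the substituted carbon at oxygen path, 5.0 kcal/mol.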